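The ring in which the bonds change holds six reacting atoms at the saddle point of `F[C:3]([CH:8]=[CH2:7])=[CH2:4].CC/[CH:5]=[N:6]/C>>CC[C@H:5]1[CH2:4][C:3](F)=[CH:8][CH2:7][N:6]1C`: C3, C4, C5, N6, C7 and C8. As drawn, from left to right, this step is a hetero-Diels-Alder reaction of a diene with a heterodienophile. The diene `[CH2:7]=[CH:8][C:3](=[CH2:4])F` carries fluorine on C3, and the heterodienophile `CC/[CH:5]=[N:6]/C` carries an ethyl group on C5 and a methyl group on N6. Two bonds form, C4-C5 and C7-N6. From the reactants to the drawn product, C3-C8 rises to a double bond; C4-C3, C8-C7 and C5-N6 each drop to a single bond. The transition state is exo. The saddle point and the minima on both sides were optimised at B3LYP-D3(BJ)/def2-SVP, and each further level is a single point on those geometries. How high is the barrier at the level of the optimisation? What does the reaction energy come to there? How far does the barrier differ at each other level, taken one functional and one basis set after another?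

As the convention for all that comes next, unless something else is named, barriers are counted from the separated molecules and given in electronic energy, in the gas phase, at B3LYP-D3(BJ)/def2-SVP. The reference point is a barrier that comes to 18.3 kcal/mol in electronic energy above the separated molecules at B3LYP-D3(BJ)/def2-SVP in the gas phase. Beside it stands a reaction energy that comes to -32.4 kcal/mol in electronic energy between the separate, relaxed molecules of the two sides at B3LYP-D3(BJ)/def2-SVP in the gas phase.

The first single point keeps the functional and changes the basis set. It yields a barrier that comes to 21.6 kcal/mol in electronic energy above the separated molecules at B3LYP-D3(BJ)/def2-TZVP//B3LYP-D3(BJ)/def2-SVP in the gas phase, and also a reaction energy that comes to -24.4 kcal/mol in electronic energy between the separate, relaxed molecules of the two sides at B3LYP-D3(BJ)/def2-TZVP//B3LYP-D3(BJ)/def2-SVP in the gas phase. With B3LYP-D3(BJ)/def2-SVP as the reference, B3LYP-D3(BJ)/def2-TZVP//B3LYP-D3(BJ)/def2-SVP gives a barrier, counted from the separated molecules, that is 3.3 kcal/mol higher, in electronic energy in the gas phase.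

A second functional enters on the original basis set. The calculation arrives there at a barrier that comes to 20.9 kcal/mol in electronic energy above the separated molecules at ωB97X-D/def2-SVP//B3LYP-D3(BJ)/def2-SVP in the gas phase, alongside a reaction energy that comes to -40.2 kcal/mol in electronic energy between the separate, relaxed molecules of the two sides at ωB97X-D/def2-SVP//B3LYP-D3(BJ)/def2-SVP in the gas phase. With B3LYP-D3(BJ)/def2-SVP as the reference, ωB97X-D/def2-SVP//B3LYP-D3(BJ)/def2-SVP gives a barrier, counted from the separated molecules, that is 2.6 kcal/mol higher, in electronic energy in the gas phase. Paired with the other basis set, this functional brings a barrier that comes to 23.8 kcal/mol in electronic energy above the separated molecules at ωB97X-D/def2-TZVP//B3LYP-D3(BJ)/def2-SVP in the gas phase, and also a reaction energy that comes to -32.7 kcal/mol in electronic energy between the separate, relaxed molecules of the two sides at ωB97X-D/def2-TZVP//B3LYP-D3(BJ)/def2-SVP in the gas phase. With B3LYP-D3(BJ)/def2-SVP as the reference, ωB97X-D/def2-TZVP//B3LYP-D3(BJ)/def2-SVP gives a barrier, counted from the separated molecules, that is 5.5 kcal/mol higher, in electronic energy in the gas phase.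

Two further functionals appear on that same basis set. One of them returns a barrier that comes to 22.7 kcal/mol in electronic energy above the separated molecules at M06-2X/def2-TZVP//B3LYP-D3(BJ)/def2-SVP in the gas phase, and also a reaction energy that comes to -31.8 kcal/mol in electronic energy between the separate, relaxed molecules of the two sides at M06-2X/def2-TZVP//B3LYP-D3(BJ)/def2-SVP in the gas phase. With B3LYP-D3(BJ)/def2-SVP as the reference, M06-2X/def2-TZVP//B3LYP-D3(BJ)/def2-SVP gives a barrier, counted from the separated molecules, that is 4.4 kcal/mol higher, in electronic energy in the gas phase. The other delivers a barrier that comes to 18.6 kcal/mol in electronic energy above the separated molecules at PBE0-D3(BJ)/def2-TZVP//B3LYP-D3(BJ)/def2-SVP in the gas phase, alongside a reaction energy that comes to -35.5 kcal/mol in electronic energy between the separate, relaxed molecules of the two sides at PBE0-D3(BJ)/def2-TZVP//B3LYP-D3(BJ)/def2-SVP in the gas phase. With B3LYP-D3(BJ)/def2-SVP as the reference, PBE0-D3(BJ)/def2-TZVP//B3LYP-D3(BJ)/def2-SVP moves the barrier, counted from the separated molecules, by no more than 0.3 kcal/mol, in electronic energy in the gas phase: the two values count as about the same.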